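`O=[S:10]1(=O)[CH2:7][CH:8]=[CH:9][CH:5]=[C:6](c2cccc(Cl)c2)[CH2:4]1`

The sulfur atom S10 of `O=[S:10]1(=O)[CH2:7][CH:8]=[CH:9][CH:5]=[C:6](c2cccc(Cl)c2)[CH2:4]1` carries two oxygen atoms and stands in a seven-membered ring between two methylene carbons, C4 and C7. C4 is attached to C6, which bears a phenyl group with a chlorine atom meta to the ring bond. C7 is attached to C8, which bears hydrogen alone. The two ring double bonds are C8-C9 and C5-C6, and the single bond C9-C5 joins them. The step as drawn is `O=[S:10]1(=O)[CH2:7][CH:8]=[CH:9][CH:5]=[C:6](c2cccc(Cl)c2)[CH2:4]1>>O=[S:10]=O.Clc1cccc([C:6](/[CH:5]=[CH:9]\[CH:8]=[CH2:7])=[CH2:4])c1`. As drawn, from left to right, this step is a cheletropic loss of sulfur dioxide from a 2,7-dihydrothiepine 1,1-dioxide to a hexa-1,3,5-triene whose middle double bond is cis along the chain. C7-S10 and C4-S10 break, which frees `O=S=O` and opens the ring to `[CH2:7]=[CH:8]/[CH:9]=[CH:5]\[C:6](=[CH2:4])c1cccc(Cl)c1`. C7-C8, C9-C5 and C6-C4 each rise to a double bond, while C8-C9 and C5-C6 drop to a single bond. The chain of the triene runs through C4, C6, C5, C9, C8 and C7, with the aryl group on C6.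

How high is the saddle point of this step, what reaction energy belongs to it, and how far do these numbers differ from level to level? The saddle point and the minima on both sides were optimised at B3LYP-D3(BJ)/def2-SVP, and each further level is a single point on those structures. What follows is electronic energy at B3LYP-D3(BJ)/def2-SVP in the gas phase wherever nothing else is named, with each barrier counted from the reactant at its lowest located minimum. The calculation finds a 21.2 kcal/mol barrier in electronic energy above the reactant at its lowest located minimum at B3LYP-D3(BJ)/def2-SVP in the gas phase for this step. The step also carries a reaction energy of 17.1 kcal/mol in electronic energy between the separate, relaxed molecules of the two sides at B3LYP-D3(BJ)/def2-SVP in the gas phase.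

At B3LYP-D3(BJ)/6-31G(d), the basis set is what differs. This single point gives a 23.5 kcal/mol barrier in electronic energy above the reactant at its lowest located minimum at B3LYP-D3(BJ)/6-31G(d)//B3LYP-D3(BJ)/def2-SVP in the gas phase. For the two sides, it gives a reaction energy of 19.4 kcal/mol in electronic energy between the separate, relaxed molecules of the two sides at B3LYP-D3(BJ)/6-31G(d)//B3LYP-D3(BJ)/def2-SVP in the gas phase. Put against the level of the structures, going from B3LYP-D3(BJ)/def2-SVP to B3LYP-D3(BJ)/6-31G(d)//B3LYP-D3(BJ)/def2-SVP, in electronic energy in the gas phase, raises the barrier, counted from the reactant at its lowest located minimum, by 2.3 kcal/mol.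

Next in line is B3LYP/6-31G(d), with that same basis set. The saddle point now stands at a 22.0 kcal/mol barrier in electronic energy above the reactant at its lowest located minimum at B3LYP/6-31G(d)//B3LYP-D3(BJ)/def2-SVP in the gas phase. The two sides are separated by a reaction energy of 10.7 kcal/mol in electronic energy between the separate, relaxed molecules of the two sides at B3LYP/6-31G(d)//B3LYP-D3(BJ)/def2-SVP in the gas phase. For this pair of levels, going from B3LYP-D3(BJ)/def2-SVP to B3LYP/6-31G(d)//B3LYP-D3(BJ)/def2-SVP, in electronic energy in the gas phase, moves the barrier, counted from the reactant at its lowest located minimum, by 0.8 kcal/mol, which counts as about the same.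

The remaining level, ωB97X-D/def2-TZVP, has another functional and another basis set. Its single point yields a 37.0 kcal/mol barrier in electronic energy above the reactant at its lowest located minimum at ωB97X-D/def2-TZVP//B3LYP-D3(BJ)/def2-SVP in the gas phase. The two sides then show a reaction energy of 22.7 kcal/mol in electronic energy between the separate, relaxed molecules of the two sides at ωB97X-D/def2-TZVP//B3LYP-D3(BJ)/def2-SVP in the gas phase. Finally, going from B3LYP-D3(BJ)/def2-SVP to ωB97X-D/def2-TZVP//B3LYP-D3(BJ)/def2-SVP, in electronic energy in the gas phase, raises the barrier, counted from the reactant at its lowest located minimum, by 15.8 kcal/mol.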